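Start with what sits on the atoms that have to react. In `C/[N:8]=[N+:9](\C)[N-:4]c1ccccc1` a chain of three nitrogens carries a methyl group on N8, a methyl group on the middle atom N9, which has the formal plus charge, and a phenyl group on N4, which has the formal minus charge. In `Br[C:5]#[CH:6]` the triple bond has bromine on C5 and hydrogen on C6. The product as drawn is `C[N:8]1[N:9](C)[N:4](c2ccccc2)[CH:6]=[C:5]1Br`, a ring of five atoms. N8, with its methyl group, ends up bonded to C5, the carbon that bears bromine, and N4, with its phenyl group, ends up bonded to C6, the carbon that bears hydrogen. Two bonds form, N8-C5 and N4-C6. In the same step, N8-N9 drops to a single bond, C5-C6 drops from a triple to a double bond, and the formal charges on N9 and N4 are gone from the drawing.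

As drawn, from left to right, this step is a 1,3-dipolar cycloaddition of an azimine to an alkyne.

How high is the barrier to this ring closure? What becomes of that figure when it is quoted as another kind of energy? And where does the step end up once the ring is made?

What follows is electronic energy at ωB97M-V/def2-TZVP on geometries from B3LYP-D3(BJ)/def2-SVP in the gas phase wherever nothing else is named, with each barrier counted from the separated molecules.

On that footing, the calculation gives the step a barrier of 11.6 kcal/mol in electronic energy above the separated molecules at ωB97M-V/def2-TZVP//B3LYP-D3(BJ)/def2-SVP in the gas phase. That figure treats the atoms as if they had no vibrational motion. Zero-point energy is the vibrational energy that a molecule keeps even at absolute zero. With this term included, the step has a barrier of 12.4 kcal/mol in electronic energy with zero-point energy above the separated molecules at ωB97M-V/def2-TZVP//B3LYP-D3(BJ)/def2-SVP in the gas phase. Enthalpy is the next kind of energy, and here the step shows a barrier of 12.0 kcal/mol in enthalpy above the separated molecules at ωB97M-V/def2-TZVP//B3LYP-D3(BJ)/def2-SVP in the gas phase.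

Now for free energy. The harmonic treatment gives the step a barrier of 23.1 kcal/mol in free energy (harmonic, 1 atm) above the separated molecules at ωB97M-V/def2-TZVP//B3LYP-D3(BJ)/def2-SVP in the gas phase. Handling the low modes after Grimme gives a barrier of 24.0 kcal/mol in free energy (low modes after Grimme, 1 atm) above the separated molecules at ωB97M-V/def2-TZVP//B3LYP-D3(BJ)/def2-SVP in the gas phase.

The standard state is the remaining choice. Taken with the harmonic treatment, it gives a barrier of 21.2 kcal/mol in free energy (harmonic, 1 M) above the separated molecules at ωB97M-V/def2-TZVP//B3LYP-D3(BJ)/def2-SVP in the gas phase. Taken with the Grimme treatment, it gives a barrier of 22.1 kcal/mol in free energy (low modes after Grimme, 1 M) above the separated molecules at ωB97M-V/def2-TZVP//B3LYP-D3(BJ)/def2-SVP in the gas phase.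

Last comes the finished ring. The step has a reaction energy of -56.3 kcal/mol in electronic energy between the minima at the two ends of the path at B3LYP-D3(BJ)/def2-SVP in the gas phase. It also has a reaction energy of -57.6 kcal/mol in electronic energy between the minima at the two ends of the path at ωB97M-V/def2-TZVP//B3LYP-D3(BJ)/def2-SVP in the gas phase.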